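In `COC[C@@H]1C[C@@H:9]2[N:7]=[N:5][C@@:8]1(C)[N:3]=[N:2]2>>COC[C@@H]1C[CH:9]=[N:7][N:5]=[C:8]1C.[N:2]#[N:3]` the bonds that have to be broken are C8-N3 and N2-C9, and each atom keeps its other neighbours. As drawn, from left to right, this step is a retro-Diels-Alder loss of dinitrogen from the bicyclic adduct of an azine and an alkene.

The reactant `COC[C@@H]1C[C@H:9]2[N:2]=[N:3][C@:8]1(C)[N:5]=[N:7]2` is a bicycle with C8 and C9 as its bridgeheads, and three bridges of two atoms each run between them. One bridge consists of N5 and N7, joined by a double bond, with N5 on C8 and N7 on C9. A second consists of N3 and N2, also joined by a double bond, with N3 on C8 and N2 on C9. The third is a carbon bridge: a methylene group stands on C9, and a ring carbon bearing a methoxymethyl group stands on C8. Any two of the bridges close a six-membered ring with the bridgeheads, which gives three such rings in the drawing.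

The two bridgeheads are substituted differently. C8 bears a methyl group and has no hydrogen; its neighbours are N3, N5, that methyl group and the ring carbon with the methoxymethyl group. C9 bears one hydrogen, and its neighbours besides are N2, N7 and the methylene group. The bond C8-N3 therefore ends at the carbon with the methyl group, and N2-C9 ends at the carbon with the hydrogen. The four nitrogen atoms carry no substituents.

With C8-N3 and N2-C9 broken, N3 and N2 leave as the dinitrogen molecule `[N:2]#[N:3]`. N3-N2 rises to a triple bond. What remains is `COC[C@@H]1C[CH:9]=[N:7][N:5]=[C:8]1C`, a six-membered ring of four carbons and the adjacent nitrogens N5 and N7. In this ring C8-N5 rises to a double bond, C9-N7 rises to a double bond, and N7-N5 drops to a single bond, so two carbon-nitrogen double bonds are joined through N7-N5. C8 keeps its methyl group and C9 keeps its hydrogen. The methoxymethyl group stays on the ring carbon next to C8, and that carbon is drawn with the same configuration on both sides of the reaction. The methylene group stays next to C9. One molecule gives two, and all three species are neutral.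

Energies are electronic, at B3LYP-D3(BJ)/def2-SVP in the gas phase, counted from the minimum at the reactant end of the path; how far a bond has come means the share made of its change in Wiberg bond order between the path's two ends. This step's barrier is 9.5 kcal/mol and its reaction energy -35.6 kcal/mol. The saddle point has C8-N3 at 1.83 Å (bond order 0.55) and N2-C9 at 1.80 Å (bond order 0.57). 42%: so far, on the mean, the two breaking bonds have come at the saddle point; over 376 steps of the class, computed alike, the median is 39%, and the middle eight tenths run from 36% to 42%: this step lies at the upper edge of that span, within a point of its end. Cut in two at their median reaction energy, -35.3 kcal/mol, these steps stand so: the more downhill half has its saddle points at a median of 38%, the other half at 39%: within a point of each other: in this class the two halves do not part; this step is of the more downhill half. Three classes computed alike, in the order of their median reaction energies, each with that median and with the median of how far the bonds have come at its saddle points: this step's own class, 376 steps: -35.3 kcal/mol, 39%; 37 steps of the kind a [2+2] cycloaddition of two ketenes to a cyclobutane-1,3-dione: -27.5 kcal/mol, 39%; 98 steps of the kind a loss of carbon dioxide from a 1,3,4-oxadiazol-2(3H)-one to a nitrile imine: +38.4 kcal/mol, 69%. Eight of ten or more of the steps of this step's class keep within 3 points of its median; allow for as much on a next step of the class.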